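Let us start with what stands on the board. Here is `O=[C:1]=[C:7](F)F`: C1 carries the oxygen through a double bond and is double-bonded to C7 as well, and C7 carries two fluorine atoms. Beside it we write `CC(C)(Cl)[C:5]#[CH:9]`: C9 is the terminal carbon of the triple bond and bears one hydrogen, while C5 is its inner carbon and bears a carbon with two methyl groups and a chlorine atom. So one molecule has two unlike carbons at its double bond, and the other has two unlike carbons at its triple bond.

Each end can meet each end, and that gives us a fork. Along the substituted carbon to carbonyl carbon path, `O=[C:1]=[C:7](F)F.CC(C)(Cl)[C:5]#[CH:9]>>CC(C)(Cl)[C:5]1=[CH:9][C:7](F)(F)[C:1]1=O`, C7-C9 forms and C1-C5 forms, and we arrive at `CC(C)(Cl)C1=CC(F)(F)C1=O`. Along the unsubstituted carbon to carbonyl carbon path, `O=[C:1]=[C:7](F)F.CC(C)(Cl)[C:5]#[CH:9]>>CC(C)(Cl)[C:5]1=[CH:9][C:1](=O)[C:7]1(F)F`, C7-C5 forms and C1-C9 forms, and we arrive at `CC(C)(Cl)[C:5]1=[CH:9][C:1](=O)[C:7]1(F)F`. Each product as drawn holds a four-membered ring, and the same four carbons make it up. Reading round the rings, the carbon with two fluorines is bonded to the hydrogen-bearing ring carbon in one product and to the substituted ring carbon in the other. On both paths C7-C1 drops to a single bond, and the triple bond between C5 and C9 is drawn double in each product.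

What do we want to know? At each transition state, how far has each new bond come? How high is each barrier, and do the two barriers tell the paths apart?

Let us walk along each path in turn. For the progress of a bond we need a measure, and by bond order is meant the Wiberg bond order in the IAO basis, at B3LYP-D3(BJ)/def2-SVP. We take the path that joins C1 to C5 and look at its saddle point. C7-C9 has made 10% of its change in bond order at the transition state of the substituted carbon to carbonyl carbon path. In the same structure, C1-C5 has made 33% of its change in bond order. Now the path that joins C1 to C9, with the same question. C7-C5 has made 8% of its change in bond order at the transition state of the unsubstituted carbon to carbonyl carbon path. Beside it, C1-C9 has made 32% of its change in bond order.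

Both paths leave from the same two molecules. Now for the heights. The level is ωB97M-V/def2-TZVP//B3LYP-D3(BJ)/def2-SVP in the gas phase, the energies are given in electronic energy and a barrier is counted from the separated molecules, unless something else is named. Set side by side, the barrier in electronic energy above the separated molecules at ωB97M-V/def2-TZVP//B3LYP-D3(BJ)/def2-SVP in the gas phase on the unsubstituted carbon to carbonyl carbon path, 6.4 kcal/mol, and that on the substituted carbon to carbonyl carbon path, 7.4 kcal/mol, are about the same. Put as a gap, the barrier in electronic energy above the separated molecules at ωB97M-V/def2-TZVP//B3LYP-D3(BJ)/def2-SVP in the gas phase of the substituted carbon to carbonyl carbon path and that of the unsubstituted carbon to carbonyl carbon path lie 1.0 kcal/mol apart, which counts as about the same. For the verdict on the fork, the unsubstituted carbon to carbonyl carbon path and the substituted carbon to carbonyl carbon path lie too close to name a winner. We look across at the two products as well: the reaction energy in electronic energy between the separate, relaxed molecules of the two sides at ωB97M-V/def2-TZVP//B3LYP-D3(BJ)/def2-SVP in the gas phase on the unsubstituted carbon to carbonyl carbon path, -75.8 kcal/mol, and that on the substituted carbon to carbonyl carbon path, -76.1 kcal/mol, are about the same.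

Now back to the two saddle points, one question at a time. How much of the bond making is done, on average? Here the mean share of their change in bond order that the two forming bonds have made at the transition state of the unsubstituted carbon to carbonyl carbon path, 20%, and that at the transition state of the substituted carbon to carbonyl carbon path, 22%, are about the same. Where along the path do the saddle points stand? The transition state is early in both paths. Within each structure, which new bond has come further? Taking the pair C7-C9 and C1-C5, at the transition state of the substituted carbon to carbonyl carbon path, C7-C9 is less advanced than C1-C5. For the pair C7-C5 and C1-C9, C1-C9 is further along than C7-C5 at the transition state of the unsubstituted carbon to carbonyl carbon path. And how evenly do the two bonds move? The synchronicity at the transition state of the unsubstituted carbon to carbonyl carbon path, 0.39, is smaller than that at the transition state of the substituted carbon to carbonyl carbon path, 0.46. Last, we put the two saddle points through the calculation that produced their geometries: the barrier in electronic energy above the separated molecules at B3LYP-D3(BJ)/def2-SVP in the gas phase on the unsubstituted carbon to carbonyl carbon path, 1.4 kcal/mol, is lower than that on the substituted carbon to carbonyl carbon path, 3.0 kcal/mol.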